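`c1coc(-c2ccc[c:1]([N:6]=[N+:4]=[N-:7])[n:8]2)c1`

The azide group sits on C1 of the pyridine ring in `[N-:7]=[N+:4]=[N:6][c:1]1cccc(-c2ccco2)[n:8]1`, directly next to the ring nitrogen N8, and on its other side N8 is bonded to the carbon that carries the furan ring. N6 is the azide nitrogen attached to C1, N4 is its central nitrogen and N7 its terminal one. The step as drawn is `c1coc(-c2ccc[c:1]([N:6]=[N+:4]=[N-:7])[n:8]2)c1>>c1coc(-c2ccc[c:1]3[n:6][n:4][n:7][n:8]23)c1`. The step drawn here, read from left to right, is an azide-tetrazole ring closure. The new bond is N8-N7, and no bond is drawn as breaking. The product has a five-membered ring of four nitrogens and one carbon, fused to the six-membered ring.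

The forecaster reasoned that N7 must be brought toward N8 at some cost to the barrier. The forecaster argued that the pyridine ring would partly lose its aromatic stabilization at the saddle point. It expected that loss to be the main source of the barrier. The forecaster reasoned that the product with its new aromatic ring would be slightly favoured in electronic energy. It mistook the furan ring, which in fact sits on the carbon next to N8, for a group remote from the reacting atoms, and so judged that the furan would not shift the balance much.

What follows is electronic energy at ωB97M-V/def2-TZVP on geometries from B3LYP-D3(BJ)/def2-SVP in the gas phase wherever nothing else is named, with each barrier counted from the reactant at its lowest located minimum. The calculation finds a 19.9 kcal/mol barrier in electronic energy above the reactant at its lowest located minimum at ωB97M-V/def2-TZVP//B3LYP-D3(BJ)/def2-SVP in the gas phase. The blind forecast of 22.0 kcal/mol for the barrier in electronic energy above the reactant at its lowest located minimum at ωB97M-V/def2-TZVP//B3LYP-D3(BJ)/def2-SVP in the gas phase came out 2.1 kcal/mol too high.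

A single molecule reacts here. A second count of the climb comes out as a 19.9 kcal/mol barrier in electronic energy above the minimum at the reactant end of the path at ωB97M-V/def2-TZVP//B3LYP-D3(BJ)/def2-SVP in the gas phase.

The next variation keeps the geometries and changes the level. On the geometries optimised at B3LYP-D3(BJ)/def2-SVP, the saddle point's and those of the minima on both sides, the barrier in electronic energy above the reactant at its lowest located minimum in the gas phase comes to 20.1 kcal/mol at B3LYP-D3(BJ)/def2-SVP, 18.3 kcal/mol at B3LYP/6-31G(d), 20.9 kcal/mol at M06-2X/6-31G(d), 21.7 kcal/mol at ωB97X-D/def2-SVP and 19.9 kcal/mol at ωB97M-V/def2-TZVP. Three of these levels can each be held against the level of the geometries. Set against B3LYP-D3(BJ)/def2-SVP, B3LYP/6-31G(d)//B3LYP-D3(BJ)/def2-SVP lowers the barrier, counted from the reactant at its lowest located minimum, by 1.8 kcal/mol, both in electronic energy in the gas phase. Next, set against B3LYP-D3(BJ)/def2-SVP, ωB97X-D/def2-SVP//B3LYP-D3(BJ)/def2-SVP raises the barrier, counted from the reactant at its lowest located minimum, by 1.7 kcal/mol, both in electronic energy in the gas phase. In the third case, set against B3LYP-D3(BJ)/def2-SVP, M06-2X/6-31G(d)//B3LYP-D3(BJ)/def2-SVP moves the barrier, counted from the reactant at its lowest located minimum, by 0.8 kcal/mol, which counts as about the same, both in electronic energy in the gas phase.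

The step closes with a -3.7 kcal/mol reaction energy in electronic energy between the minima at the two ends of the path at ωB97M-V/def2-TZVP//B3LYP-D3(BJ)/def2-SVP in the gas phase. The geometry level reports a 0.9 kcal/mol reaction energy in electronic energy between the minima at the two ends of the path at B3LYP-D3(BJ)/def2-SVP in the gas phase. The relaxed molecules show a -3.7 kcal/mol reaction energy in electronic energy between the separate, relaxed molecules of the two sides at ωB97M-V/def2-TZVP//B3LYP-D3(BJ)/def2-SVP in the gas phase. The blind forecast of -4.0 kcal/mol for the reaction energy in electronic energy between the separate, relaxed molecules of the two sides at ωB97M-V/def2-TZVP//B3LYP-D3(BJ)/def2-SVP in the gas phase came out 0.3 kcal/mol too low, which counts as a hit.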